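`[F:1][C:5][F:9].CC[C:8]#[C:6]c1cccc([N+](=O)[O-])c1`

Look at the drawing first, and tell me what you see on each reacting atom. C5 carries two fluorines, F1 and F9, and nothing else. C8 and C6 are joined by a triple bond. C8 carries an ethyl group, and C6 carries a benzene ring with a nitro group in the meta position. Written out, the step is `[F:1][C:5][F:9].CC[C:8]#[C:6]c1cccc([N+](=O)[O-])c1>>CC[C:8]1=[C:6](c2cccc([N+](=O)[O-])c2)[C@:5]1([F:1])[F:9]`. As drawn, from left to right, this step is an addition of a singlet carbene to an alkyne (a cyclopropene forms). C5-C8 and C5-C6 both form. The product holds a three-membered ring.

What would you expect for the climb? The forecaster thought that the lone pairs on fluorine should make this carbene sluggish. It reasoned that the nitro group should draw electron density out of the triple bond through the ring and raise the barrier somewhat. And what about the energy released? The forecaster argued that the new ring should cost energy, and that two new sigma bonds in exchange for one pi bond should still leave the step clearly downhill. It judged that the drop should be smaller than for a carbene adding to an alkene.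

Time to count: unless something else is named, an energy here is an electronic energy at ωB97M-V/def2-TZVP on geometries from B3LYP-D3(BJ)/def2-SVP in the gas phase, and a barrier is counted from the separated molecules. The calculation gives a barrier in electronic energy above the separated molecules at ωB97M-V/def2-TZVP//B3LYP-D3(BJ)/def2-SVP in the gas phase that comes to 8.0 kcal/mol. The blind forecast of 13.0 kcal/mol for the barrier in electronic energy above the separated molecules at ωB97M-V/def2-TZVP//B3LYP-D3(BJ)/def2-SVP in the gas phase came out 5.0 kcal/mol too high.

Is that the only number you can call the barrier? Add zero-point energy and you have a barrier in electronic energy with zero-point energy above the separated molecules at ωB97M-V/def2-TZVP//B3LYP-D3(BJ)/def2-SVP in the gas phase that comes to 8.8 kcal/mol. Enthalpy brings a barrier in enthalpy above the separated molecules at ωB97M-V/def2-TZVP//B3LYP-D3(BJ)/def2-SVP in the gas phase that comes to 8.3 kcal/mol.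

What is the free energy of activation? It is the height that enters the rate of the step, counted at a given temperature with the thermal motion of the molecules included. The harmonic treatment yields a barrier in free energy (harmonic, 1 atm) above the separated molecules at ωB97M-V/def2-TZVP//B3LYP-D3(BJ)/def2-SVP in the gas phase that comes to 21.0 kcal/mol. Treat the low modes after Grimme and you find a barrier in free energy (low modes after Grimme, 1 atm) above the separated molecules at ωB97M-V/def2-TZVP//B3LYP-D3(BJ)/def2-SVP in the gas phase that comes to 21.3 kcal/mol. Now the standard state. The harmonic figure becomes a barrier in free energy (harmonic, 1 M) above the separated molecules at ωB97M-V/def2-TZVP//B3LYP-D3(BJ)/def2-SVP in the gas phase that comes to 19.1 kcal/mol. The Grimme figure becomes a barrier in free energy (low modes after Grimme, 1 M) above the separated molecules at ωB97M-V/def2-TZVP//B3LYP-D3(BJ)/def2-SVP in the gas phase that comes to 19.5 kcal/mol.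

Where does the step lead? The path ends with a -50.6 kcal/mol reaction energy in electronic energy between the minima at the two ends of the path at B3LYP-D3(BJ)/def2-SVP in the gas phase. The same path has a -47.6 kcal/mol reaction energy in electronic energy between the minima at the two ends of the path at ωB97M-V/def2-TZVP//B3LYP-D3(BJ)/def2-SVP in the gas phase. The full reaction shows a -51.4 kcal/mol reaction energy in electronic energy between the separate, relaxed molecules of the two sides at ωB97M-V/def2-TZVP//B3LYP-D3(BJ)/def2-SVP in the gas phase. The blind forecast of -38.0 kcal/mol for the reaction energy in electronic energy between the separate, relaxed molecules of the two sides at ωB97M-V/def2-TZVP//B3LYP-D3(BJ)/def2-SVP in the gas phase came out 13.4 kcal/mol too high.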